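The bonds to be made and broken can be read from the reaction as drawn, `C[N+:3](=[CH2:4])[N-:2]C(=O)C(F)(F)F.C[C:1]#[C:8]c1ccoc1>>C[N:3]1[CH2:4][C:8](c2ccoc2)=[C:1](C)[N:2]1C(=O)C(F)(F)F`. C4-C8 and N2-C1 form, and no bond breaks outright. C4-N3 drops to a single bond, and C8-C1, a triple bond on the left, stands as a double bond on the right. The step drawn here, read from left to right, is a 1,3-dipolar cycloaddition of an azomethine imine to an alkyne. The product carries a five-membered ring. In it, the trifluoroacetyl group stays on N2, a methyl group stays on N3, another methyl group stays on C1, and the furan ring stays on C8.

The saddle point of this step and the minima on both sides were optimised at B3LYP-D3(BJ)/def2-SVP in the gas phase. The other two levels considered here are single points on those structures. How high is the barrier at the level of the optimisation? What do the two single-point levels give for the barrier and for the reaction energy? How far does each of their barriers stand from the one at the level of the optimisation?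

Unless something else is named, an energy here is an electronic energy at B3LYP-D3(BJ)/def2-SVP in the gas phase and a barrier is counted from the separated molecules. At the level of the optimisation, the calculation finds a barrier that comes to 7.7 kcal/mol above the separated molecules, in electronic energy at B3LYP-D3(BJ)/def2-SVP in the gas phase. Exchanging the basis set and keeping the functional, the single points give a barrier that comes to 6.1 kcal/mol above the separated molecules, in electronic energy at B3LYP-D3(BJ)/6-31G(d)//B3LYP-D3(BJ)/def2-SVP in the gas phase. With the functional exchanged and the basis set of the optimisation kept, the computed result is a barrier that comes to 7.0 kcal/mol above the separated molecules, in electronic energy at PBE0-D3(BJ)/def2-SVP//B3LYP-D3(BJ)/def2-SVP in the gas phase.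

Now the step as a whole, from the separated reactants to the product. The level of the optimisation yields a -59.3 kcal/mol reaction energy between the separate, relaxed molecules of the two sides, in electronic energy at B3LYP-D3(BJ)/def2-SVP in the gas phase. The single points with the other basis set yield a -59.6 kcal/mol reaction energy between the separate, relaxed molecules of the two sides, in electronic energy at B3LYP-D3(BJ)/6-31G(d)//B3LYP-D3(BJ)/def2-SVP in the gas phase. Those with the other functional yield a -68.0 kcal/mol reaction energy between the separate, relaxed molecules of the two sides, in electronic energy at PBE0-D3(BJ)/def2-SVP//B3LYP-D3(BJ)/def2-SVP in the gas phase.

The barriers can now be set against the level of the optimisation, one single-point level at a time. In the calculation, in electronic energy in the gas phase, the change from B3LYP-D3(BJ)/def2-SVP to B3LYP-D3(BJ)/6-31G(d)//B3LYP-D3(BJ)/def2-SVP lowers the barrier, counted from the separated molecules, by 1.6 kcal/mol. As for the remaining level, in electronic energy in the gas phase, the change from B3LYP-D3(BJ)/def2-SVP to PBE0-D3(BJ)/def2-SVP//B3LYP-D3(BJ)/def2-SVP moves the barrier, counted from the separated molecules, by 0.7 kcal/mol: the two values count as about the same.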